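Look at the board with me: `O(c1ccc(OC)cc1Sc1nc2c(N)ncnc2n1CCC[C:9]#[CH:6])C.[N:3](C1CCCCC1)=[N+:5]=[N-:7]>>c1(OC)ccc(OC)c(Sc2n(c3ncnc(N)c3n2)CCC[c:9]2[n:7][n:5][n:3]([cH:6]2)C2CCCCC2)c1`. The forecaster reasoned that both new bonds would form in one step. Read left to right, the step is a cycloaddition of an azide to a terminal alkyne that gives the 1,4-triazole. The forecaster had the drawings, the bonds that change, the method and what was asked, but no number.

Now read the drawing yourself. On the left, C6 carries the terminal hydrogen and is triple-bonded to C9, and C9 carries a chain of three methylene groups that runs to a ring nitrogen of the substrate. In the azide, N3 carries the cyclohexyl ring, N5 stands in the middle, and N7 is the terminal nitrogen. On the right, C6-N3 and C9-N7 are new bonds.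

What would you say about the triple bond? The forecaster judged the alkyne to be unactivated. It reasoned that a saturated chain would carry no conjugation or electron withdrawal to the triple bond. The forecaster assumed that the distant heteroaromatic part would have little electronic effect. It judged the azide to be a plain secondary alkyl azide. The forecaster argued that the barrier would lie close to that of the simplest pairs of alkyl azide and alkyl alkyne. It reasoned that the cost of bending both partners would dominate that barrier, and that early orbital overlap would repay this cost only in part.

And the transition state? The forecaster expected both forming bonds to be long in a strongly downhill step. It reasoned that the unhindered terminal carbon C6 would let N3 approach closely despite its cyclohexyl group. It also reasoned that the alkyl chain would make C9 slightly less eager to bond. The forecaster expected C9-N7 to be a little longer than C6-N3.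

Now to the calculation. The origin of geometries and energies is OrbMol v2 (a neural network potential). The potential stands in for ωB97M-V/def2-TZVPD. Energies and geometries both carry a correction from a small network taught on similar steps at the potential's target DFT level. Counting starts at the separate molecules, in gas-phase electronic energy.

How high is the climb? The computation finds a barrier that comes to 14.5 kcal/mol. The blind guess of 19.0 kcal/mol for the barrier lay 4.5 kcal/mol too high. Across the arrow, you get a reaction energy of -81.6 kcal/mol between the isolated, relaxed molecules of both sides. One starting conformer underlies the barrier.

Next, the bonds themselves. GFN2-xTB provided charges and Wiberg bond orders. Inside the alkyne unit you have C6-C9 with a bond order of 2.59 at the saddle point. The azide offers N3-N5 with a bond order of 1.48 and N5-N7 with a bond order of 2.06. The two forming bonds appear as C6-N3 with a bond order of 0.25 and C9-N7 with a bond order of 0.26.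

What do the new bonds look like in the product? The computed structure has C6-N3 of length 1.35 Å at the path's end and C9-N7 at 1.36 Å at the product end.

Now go to the saddle point and take the bond at the terminal carbon. There you see C6-N3 at 2.14 Å at the saddle. The forecast of 2.14 Å for C6-N3 was right to the printed digit. And at the internal carbon? The same structure shows C9-N7 at 2.16 Å in the transition structure. The guess of 2.20 Å for C9-N7 proved 0.04 Å too long.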